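Here is the cyanomethyl member as we draw it on the board: `C[C:5]#[N+:4][CH2-:8].C/[CH:2]=[CH:7]/CC#N>>C[C:5]1=[N:4][CH2:8][C@@H:7](CC#N)[C@@H:2]1C`. On the alkene, C2 carries a methyl group and C7 carries the cyanomethyl group, a methylene with a cyano group on its end. In the other member the alkene is `C/[CH:2]=[CH:7]/OC(F)(F)F`, with the same methyl group on C2 and a trifluoromethoxy group on C7, joined through its oxygen. The partner is `C[C:5]#[N+:4][CH2-:8]` in both. C5-C2 and C8-C7 form in both members. Each product holds a five-membered ring. So the one change we made sits directly on C7, an atom that gains a bond.

What would one expect from these structures alone? The forecaster reasoned that a methylene unit would insulate the cyano group from the double bond. It reasoned that the cyanomethyl alkene would behave like a plain dialkylated ethylene and would meet a relatively high barrier. The forecaster expected the oxygen lone pair on C7 to make C2 nucleophilic toward C5. It thought that the trifluoromethyl group would damp that donation, and that the alkene would stay open to attack by C8. Such a transition state should be more polar and more asynchronous, and it should lie lower. The forecaster expected the lower barrier for the trifluoromethoxy member, and it guessed a definite gap between the two.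

What follows is electronic energy at ωB97M-V/def2-TZVP on geometries from B3LYP-D3(BJ)/def2-SVP in the gas phase, with each barrier counted from the separated molecules, wherever nothing else is named. On the ordering of the two members, the blind forecast that the trifluoromethoxy member would have the lower barrier does not hold: the barrier in electronic energy above the separated molecules at ωB97M-V/def2-TZVP//B3LYP-D3(BJ)/def2-SVP in the gas phase for the cyanomethyl member, 5.6 kcal/mol, is lower than that for the trifluoromethoxy member, 8.4 kcal/mol. The blind forecast of 2.0 kcal/mol for the gap by which the trifluoromethoxy member would lie below the other, both barriers taken in electronic energy above the separated molecules at ωB97M-V/def2-TZVP//B3LYP-D3(BJ)/def2-SVP in the gas phase, came out 4.8 kcal/mol too large. Set member against member in the calculation, the barrier in electronic energy above the separated molecules at ωB97M-V/def2-TZVP//B3LYP-D3(BJ)/def2-SVP in the gas phase of the trifluoromethoxy member lies 2.8 kcal/mol above that of the cyanomethyl member. A second set of energies stands beside it: the barrier in electronic energy above the separated molecules at B3LYP-D3(BJ)/def2-SVP in the gas phase for the cyanomethyl member, 2.7 kcal/mol, is lower than that for the trifluoromethoxy member, 4.6 kcal/mol.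

Now we go to the transition states and take the forming bonds one at a time. The bond orders are of Wiberg's kind, in the IAO basis, at B3LYP-D3(BJ)/def2-SVP. The group we changed sits on C7, and the bond to ask about is C8-C7. At that bond, C8-C7 at the transition state of the cyanomethyl member, 2.58 Å, is longer than that bond at the transition state of the trifluoromethoxy member, 2.51 Å. We turn to C5-C2 and to how evenly the two forming bonds move. The two members are about the same in the C5-C2 distance, the mean share of their change in bond order that the two forming bonds have made and the synchronicity, all at the transition state. Within the cyanomethyl member, C5-C2 at the transition state of the cyanomethyl member, 2.34 Å, is shorter than C8-C7, 2.58 Å, and at the transition state of the cyanomethyl member, C5-C2 and C8-C7 are about equally far along. Within the trifluoromethoxy member, C5-C2 at the transition state of the trifluoromethoxy member, 2.36 Å, is shorter than C8-C7, 2.51 Å, and C5-C2 and C8-C7 are about equally far along at the transition state of the trifluoromethoxy member. So the forecaster's guess that the trifluoromethoxy member would have the more asynchronous transition state does not hold. As for the place on the path, the transition state is early in both members.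

Then we look at the end of the step, where the reaction energy in electronic energy between the separate, relaxed molecules of the two sides at ωB97M-V/def2-TZVP//B3LYP-D3(BJ)/def2-SVP in the gas phase for the cyanomethyl member, -77.9 kcal/mol, is higher than that for the trifluoromethoxy member, -79.1 kcal/mol. And the C8-C7 distance at the transition state, how does it go with the barrier?

In this pair the lower barrier in electronic energy above the separated molecules at ωB97M-V/def2-TZVP//B3LYP-D3(BJ)/def2-SVP in the gas phase goes with the longer C8-C7 distance at the transition state.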